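I start with the bonds in `Clc1ccc([C@H:8]2[CH:11]=[CH:6][CH2:10][CH:9]=[CH:1]2)cc1>>Clc1ccc(-[c:8]2[cH:11][cH:6][cH:10][cH:9][cH:1]2)cc1.[H][H]`. H8-C8 breaks. C10-H10 breaks. H8-H10 forms. So two bonds break and one forms. C8 bears the para-chlorophenyl group, and C10 is the ring methylene across from it in the six-membered ring. The ring bonds C8-C11, C8-C1, C6-C10 and C10-C9 gain double-bond character. C11-C6 and C9-C1 go the other way in order.

As drawn, from left to right, this step is a loss of dihydrogen from a cyclohexa-1,4-diene to an arene.

How high is the saddle point on the way there? And which of several correct numbers do I call the barrier? I fix my convention before I touch an energy. What follows is electronic energy at ωB97M-V/def2-TZVP on geometries from B3LYP-D3(BJ)/def2-SVP in the gas phase wherever nothing else is named, with each barrier counted from the reactant at its lowest located minimum.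

I begin with the bare quantity. For this step the calculation finds a barrier of 48.6 kcal/mol in electronic energy above the reactant at its lowest located minimum at ωB97M-V/def2-TZVP//B3LYP-D3(BJ)/def2-SVP in the gas phase.

Now I add the zero-point vibrations. The step then shows a barrier of 43.6 kcal/mol in electronic energy with zero-point energy above the reactant at its lowest located minimum at ωB97M-V/def2-TZVP//B3LYP-D3(BJ)/def2-SVP in the gas phase.

Next I bring in the thermal terms. That takes me to a barrier of 43.1 kcal/mol in enthalpy above the reactant at its lowest located minimum at ωB97M-V/def2-TZVP//B3LYP-D3(BJ)/def2-SVP in the gas phase.

Then comes the quantity that kinetics works with. I treat every mode as harmonic here. The computed value is a barrier of 44.5 kcal/mol in free energy (harmonic, 1 atm) above the reactant at its lowest located minimum at ωB97M-V/def2-TZVP//B3LYP-D3(BJ)/def2-SVP in the gas phase. The free energy of activation is the gap between the transition state and the reactant on that scale, and it is what enters the rate constant of transition-state theory.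

I now change the treatment of the low modes. My number becomes a barrier of 44.2 kcal/mol in free energy (low modes after Grimme, 1 atm) above the reactant at its lowest located minimum at ωB97M-V/def2-TZVP//B3LYP-D3(BJ)/def2-SVP in the gas phase.

The standard state is the last thing I change. With harmonic modes I have a barrier of 44.5 kcal/mol in free energy (harmonic, 1 M) above the reactant at its lowest located minimum at ωB97M-V/def2-TZVP//B3LYP-D3(BJ)/def2-SVP in the gas phase. With the Grimme treatment I have a barrier of 44.2 kcal/mol in free energy (low modes after Grimme, 1 M) above the reactant at its lowest located minimum at ωB97M-V/def2-TZVP//B3LYP-D3(BJ)/def2-SVP in the gas phase.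

From where do I count? The reactant is a single molecule, and its lowest minimum has been my zero so far. The reactant end of the path is a starting point of its own. From there I read a barrier of 48.6 kcal/mol in electronic energy above the minimum at the reactant end of the path at ωB97M-V/def2-TZVP//B3LYP-D3(BJ)/def2-SVP in the gas phase.

Where does the step lead? It ends in `Clc1ccc(-c2ccccc2)cc1` and `[H][H]`. Between the two ends I get a -3.0 kcal/mol reaction energy in electronic energy between the minima at the two ends of the path at ωB97M-V/def2-TZVP//B3LYP-D3(BJ)/def2-SVP in the gas phase. Beside it stands a -6.5 kcal/mol reaction energy in electronic energy between the minima at the two ends of the path at B3LYP-D3(BJ)/def2-SVP in the gas phase.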